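`Fc1cccc([N:2]=[N+:3]=[N-:1])c1.C/[CH:5]=[CH:6]/C=O`

Read off the drawn structures, the reacting atoms carry three groups. N2 bears the fluorophenyl ring, N1 is the free end of the three-nitrogen chain, and N3 lies between them. On the other molecule C5 bears a methyl group and C6 the aldehyde group. To fix the names, partner A is `[N-:1]=[N+:3]=[N:2]c1cccc(F)c1`, which bears N1, N2 and N3, and partner B is `C/[CH:5]=[CH:6]/C=O`, which bears C5 and C6. Two bonds form, N2-C6 and N1-C5, and with them a five-membered ring is closed in the product `C[C@H:5]1[N:1]=[N:3][N:2](c2cccc(F)c2)[C@@H:6]1C=O`. The carbon-carbon bond C6-C5 drops to a single bond, and so does N2-N3.

From these structures alone a forecaster argued as follows. The forecaster reasoned that the aldehyde group would draw electron density out of the alkene and that C5 would be the electrophilic carbon. It mistook N1 for the nucleophilic end of the chain, which in an azide is the substituted nitrogen, and reasoned that N2 should be delocalised onto its aryl ring. N1 was therefore expected to reach C5 at a closer distance than N2 reaches C6, and that bond was expected to be the further developed of the two. For the barrier, the forecaster argued that the three-nitrogen chain would have to bend at a cost, and that the aldehyde group should ease this somewhat.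

What does the saddle point look like? Its reacting atoms form a ring of five atoms, with the aldehyde carbonyl group s-trans to the reacting C6-C5 bond, and in the optimised structure N2-C6 at the transition state, 2.15 Å, is longer than N1-C5, 2.02 Å. Concerning the aryl-side contact, the blind forecast of 2.38 Å for N2-C6 at the transition state is 0.23 Å longer than the calculated value. The forecast of 2.12 Å for N1-C5 is 0.10 Å longer than the calculated value and counts as a hit. How far each bond has come needs a definition: the bond orders are of Wiberg's kind, in the IAO basis and the charges are IAO charges, at B3LYP-D3(BJ)/def2-SVP. By that definition the calculation assigns a bond order of 0.31 for N2-C6 at the transition state and a bond order of 0.43 for N1-C5. On the matter of relative progress, the blind forecast that N1-C5 would be further along than N2-C6 at the transition state has the numbers leaning in its favour: they put N1-C5 ahead, though not by enough on every measure for a firm call. As for the place of the saddle point between the two ends of the path, the transition state is early, and along the path the bonds change in one stage.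

What does it cost to bring each molecule into shape? A convention comes before any energy: what follows is electronic energy with zero-point energy at ωB97M-V/def2-TZVP on geometries from B3LYP-D3(BJ)/def2-SVP in the gas phase wherever nothing else is named, with each barrier counted from the separated molecules. In the decomposition of the climb, the 24.3 kcal/mol of electronic energy to distort partner A, the 8.9 kcal/mol of electronic energy to distort partner B and the electronic interaction energy of -20.2 kcal/mol between them add up to the barrier of 13.0 kcal/mol in electronic energy above the separated molecules at B3LYP-D3(BJ)/def2-SVP in the gas phase. The height of the step itself is a 20.7 kcal/mol barrier in electronic energy with zero-point energy above the separated molecules at ωB97M-V/def2-TZVP//B3LYP-D3(BJ)/def2-SVP in the gas phase. The blind forecast of 19.0 kcal/mol for the barrier in electronic energy with zero-point energy above the separated molecules at ωB97M-V/def2-TZVP//B3LYP-D3(BJ)/def2-SVP in the gas phase lies 1.7 kcal/mol under the calculated value and counts as a hit. The step ends with a reaction energy in electronic energy with zero-point energy between the separate, relaxed molecules of the two sides at ωB97M-V/def2-TZVP//B3LYP-D3(BJ)/def2-SVP in the gas phase that comes to -23.6 kcal/mol.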